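`C[C@H:9](c1ccc([N+](=O)[O-])cc1)[c:5]1[n:2][o:4][c:3](=O)[o:8]1`

Notes to self, starting from the drawing. The carbon C9 carries a hydrogen, a methyl group and a para-nitrophenyl group, and its fourth bond goes to C5 of a heterocycle. The nitro group stands para to the benzene ring carbon bonded to C9. Next to C9, the ring atom C5 has C9 as its one substituent outside the ring, C3 carries a carbonyl oxygen outside the ring, and N2, O4 and O8 carry nothing outside it. The reaction as drawn: `C[C@H:9](c1ccc([N+](=O)[O-])cc1)[c:5]1[n:2][o:4][c:3](=O)[o:8]1>>C[C@H:9](c1ccc([N+](=O)[O-])cc1)[N:2]=[C:5]=[O:8].O=[C:3]=[O:4]`. The step drawn here, read from left to right, is a loss of carbon dioxide from a dioxazolone to an isocyanate (the Lossen type).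

Left side, one molecule: the dioxazolone `C[C@H:9](c1ccc([N+](=O)[O-])cc1)[c:5]1[n:2][o:4][c:3](=O)[o:8]1`. Its ring has five atoms: two carbons, two oxygens and one nitrogen. In that ring, C5 is bonded to N2 and O8, C3 is bonded to O4 and O8, and N2 is bonded to O4. Right side, two molecules: the isocyanate `C[C@@H](N=C=O)c1ccc([N+](=O)[O-])cc1` and carbon dioxide `O=C=O`.

One bond is new on the product side: C9-N2 forms. Three bonds are gone: C9-C5 breaks, N2-O4 breaks and C3-O8 breaks. C9 passes from C5 to N2. In the isocyanate the chain runs from C9 through N2 and C5 to O8, and C5-O8 rises to a double bond. O8 ends as a terminal atom, bonded to C5 alone. The carbon dioxide is built from C3, O4 and the carbonyl oxygen on C3, and O4-C3 rises to a double bond.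

Only the level of the energy changes: the geometries are those of B3LYP-D3(BJ)/def2-SVP; reaction energies are differences between the separate, relaxed molecules of the two sides; the energies are electronic, in the gas phase. The reaction energy of this step is -40.9 kcal/mol at B3LYP-D3(BJ)/def2-SVP, -37.7 kcal/mol at ωB97M-V/def2-TZVP: the reaction energy shifts by +3.2 kcal/mol. In this class, with 256 steps counted, the shift has its median at +3.1 kcal/mol; +2.8 kcal/mol to +3.5 kcal/mol holds eight of ten; this step is among those counted and lies inside that span. For a further step in this class, the class's rule gives its reaction energy at ωB97M-V/def2-TZVP as the one at B3LYP-D3(BJ)/def2-SVP plus 3.1 kcal/mol, allowing 0.4 kcal/mol (how far the span above reaches from its median); that margin is on the change of level alone. This step by the rule: -40.9 kcal/mol plus 3.1 kcal/mol comes to -37.8 kcal/mol, where ωB97M-V/def2-TZVP gives -37.7 kcal/mol, a gap of 0.1 kcal/mol, inside the margin.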